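Notes to self on what "the barrier" means for `OC[c:2]1c[cH:9][cH:12][cH:4][c:6]1[O:7][CH2:11][CH:3]=[CH2:8]>>OC[C:2]1=C[CH:9]=[CH:12][C@@H:4]([CH2:8][CH:3]=[CH2:11])[C:6]1=[O:7]`.

Start from the drawing. The reactant `[CH2:8]=[CH:3][CH2:11][O:7][c:6]1[cH:4][cH:12][cH:9]c[c:2]1CO` is a benzene ring that bears an allyloxy group on C6. One neighbour of C6 in the ring, C2, carries a hydroxymethyl group. The other neighbour, C4, carries only a hydrogen. O7 links C6 to the allyl chain C11, C3, C8, and C8 is the terminal methylene end.

To reach the product `[CH2:11]=[CH:3][CH2:8][C@@H:4]1[CH:12]=[CH:9]C=[C:2](CO)[C:6]1=[O:7]`, C4-C8 forms and O7-C11 breaks. C6-O7 rises to a double bond, which gives the ketone. C11-C3 rises to a double bond. C3-C8 drops to a single bond. The six atoms C4, C6, O7, C11, C3 and C8 form the ring at the transition state, and its shape is a chair. C4 ends up with four different neighbours, and the six-membered carbocycle is drawn as a cyclohexadienone.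

Questions to keep apart: how high is the saddle point above the reactant? How does that height depend on the kind of energy quoted? How does it depend on the level, with the geometries kept as they are?

Convention before any number: barriers are counted from the reactant at its lowest located minimum; unless something else is named they are given in electronic energy, in the gas phase, at ωB97M-V/def2-TZVP//B3LYP-D3(BJ)/def2-SVP.

In that convention the calculation gives a 38.2 kcal/mol barrier in electronic energy above the reactant at its lowest located minimum at ωB97M-V/def2-TZVP//B3LYP-D3(BJ)/def2-SVP in the gas phase.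

Now the kinds of energy, one at a time. Adding the zero-point term leads to a 36.9 kcal/mol barrier in electronic energy with zero-point energy above the reactant at its lowest located minimum at ωB97M-V/def2-TZVP//B3LYP-D3(BJ)/def2-SVP in the gas phase. As a shift, going from electronic energy to electronic energy with zero-point energy at B3LYP-D3(BJ)/def2-SVP in the gas phase lowers the barrier, counted from the reactant at its lowest located minimum, by 1.2 kcal/mol. The enthalpy of activation is the enthalpy difference between the saddle point and the reactant, that is, the electronic energy difference plus the zero-point and thermal corrections of both. Here it comes out as a 36.4 kcal/mol barrier in enthalpy above the reactant at its lowest located minimum at ωB97M-V/def2-TZVP//B3LYP-D3(BJ)/def2-SVP in the gas phase, and going from electronic energy to enthalpy at B3LYP-D3(BJ)/def2-SVP in the gas phase lowers the barrier, counted from the reactant at its lowest located minimum, by 1.7 kcal/mol. Next in line stands a 38.1 kcal/mol barrier in free energy (harmonic, 1 atm) above the reactant at its lowest located minimum at ωB97M-V/def2-TZVP//B3LYP-D3(BJ)/def2-SVP in the gas phase. With the other treatment of the low modes I get a 37.7 kcal/mol barrier in free energy (low modes after Grimme, 1 atm) above the reactant at its lowest located minimum at ωB97M-V/def2-TZVP//B3LYP-D3(BJ)/def2-SVP in the gas phase. For the standard state, the two entries are a 38.1 kcal/mol barrier in free energy (harmonic, 1 M) above the reactant at its lowest located minimum at ωB97M-V/def2-TZVP//B3LYP-D3(BJ)/def2-SVP in the gas phase and a 37.7 kcal/mol barrier in free energy (low modes after Grimme, 1 M) above the reactant at its lowest located minimum at ωB97M-V/def2-TZVP//B3LYP-D3(BJ)/def2-SVP in the gas phase.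

Then the levels, same geometries throughout: with the saddle point and the minima on both sides kept as optimised at B3LYP-D3(BJ)/def2-SVP, the barrier in electronic energy above the reactant at its lowest located minimum in the gas phase comes to 30.8 kcal/mol at B3LYP-D3(BJ)/def2-SVP, 28.2 kcal/mol at B3LYP-D3(BJ)/6-31G(d), 29.6 kcal/mol at B3LYP-D3(BJ)/def2-TZVP, 39.1 kcal/mol at ωB97X-D/def2-SVP and 38.2 kcal/mol at ωB97M-V/def2-TZVP. Against the geometry's own level, in electronic energy in the gas phase, the change from B3LYP-D3(BJ)/def2-SVP to B3LYP-D3(BJ)/6-31G(d)//B3LYP-D3(BJ)/def2-SVP lowers the barrier, counted from the reactant at its lowest located minimum, by 2.5 kcal/mol. Likewise, in electronic energy in the gas phase, the change from B3LYP-D3(BJ)/def2-SVP to B3LYP-D3(BJ)/def2-TZVP//B3LYP-D3(BJ)/def2-SVP lowers the barrier, counted from the reactant at its lowest located minimum, by 1.1 kcal/mol. For the other functional on the same basis, in electronic energy in the gas phase, the change from B3LYP-D3(BJ)/def2-SVP to ωB97X-D/def2-SVP//B3LYP-D3(BJ)/def2-SVP raises the barrier, counted from the reactant at its lowest located minimum, by 8.3 kcal/mol.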